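`CC(C)(C)[N:9]=[N+:6]=[N-:2].C[C:7]([N+](=O)[O-])=[CH2:1]`

Five atoms make up the ring in which the bonds change: N9, N6 and N2 of the azide `CC(C)(C)[N:9]=[N+:6]=[N-:2]`, and C7 and C1 of the alkene `C[C:7]([N+](=O)[O-])=[CH2:1]`. Drawn for the nitro member, the reaction is `CC(C)(C)[N:9]=[N+:6]=[N-:2].C[C:7]([N+](=O)[O-])=[CH2:1]>>CC(C)(C)[N:9]1[N:6]=[N:2][CH2:1][C@@:7]1(C)[N+](=O)[O-]`. In the methoxy member the alkene is `CO[C:7](C)=[CH2:1]`, and nothing else differs. Two new bonds form, N9-C7 and N2-C1, while C7-C1 drops to a single bond, as does N9-N6. The group that changes sits on C7, directly on an atom that takes up a new bond. C1, the methylene end, is its neighbour. Both members also carry a methyl group on C7 and the tert-butyl group on N9. What does swapping nitro for methoxy do to the barrier? Do the two new bonds come along differently at the transition state? How is charge spread over the ring atoms?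

Here the level is ωB97M-V/def2-TZVP//B3LYP-D3(BJ)/def2-SVP in the gas phase, energies are told in electronic energy and a barrier is measured from the separated molecules, save where something else is named. For this pair, from the nitro member to the methoxy member the barrier in electronic energy above the separated molecules at ωB97M-V/def2-TZVP//B3LYP-D3(BJ)/def2-SVP in the gas phase goes up by 4.2 kcal/mol, from 17.7 kcal/mol to 21.9 kcal/mol.

Now the transition states. By bond order is meant the Wiberg bond order in the IAO basis, by charge the IAO charge, at B3LYP-D3(BJ)/def2-SVP. As for the position on the path, the transition state is early in both members. The change sits on C7, and the bond to ask about now is N9-C7, with N2-C1 at the other end of the ring. How far has each of them come? The two members are about the same in the share of its change in bond order that N9-C7 has made and the share of its change in bond order that N2-C1 has made, all at the transition state. Looking inside the methoxy member, at the transition state of the methoxy member, N2-C1 is further along than N9-C7.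

Where does the step end? Both members close to a ring of five atoms as drawn, `CC(C)(C)N1N=NC[C@@]1(C)[N+](=O)[O-]` with the nitro group and `CO[C@]1(C)CN=NN1C(C)(C)C` with the methoxy group. Comparing the two ends, the reaction energy in electronic energy between the separate, relaxed molecules of the two sides at ωB97M-V/def2-TZVP//B3LYP-D3(BJ)/def2-SVP in the gas phase for the methoxy member, -25.7 kcal/mol, is higher than that for the nitro member, -28.0 kcal/mol.

Back at the transition state, the charges on the ring atoms remain. On C7, the carbon with the changed group, the charge on C7 at the transition state of the methoxy member, 0.27 e, is more positive than that at the transition state of the nitro member, 0.07 e. Its neighbour C1 has its own contrast: the charge on C1 at the transition state of the nitro member, -0.26 e, is more positive than that at the transition state of the methoxy member, -0.34 e. Across the ring, at the azide end that meets C1, the charge on N2 at the transition state of the nitro member, -0.17 e, is more positive than that at the transition state of the methoxy member, -0.20 e. That leaves N9, the atom that meets C7: the charge on N9 at the transition state of the methoxy member, -0.28 e, is more negative than that at the transition state of the nitro member, -0.20 e. Does the charge on N9 go along with the barrier in this pair?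

In this pair the lower barrier in electronic energy above the separated molecules at ωB97M-V/def2-TZVP//B3LYP-D3(BJ)/def2-SVP in the gas phase goes with the less negative charge on N9 at the transition state.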